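`CC(C)[N:2]=[N+:8]=[N-:3].FC(F)(F)C[C:6]#[CH:5]`

Change only the group on N2 of an azide, keep the alkyne partner as it stands, and ask yourself: what happens to the barrier of the cycloaddition, and which other quantity changes from member to member along with it?

Look at one member first, with every reacting atom labelled: `CC(C)[N:2]=[N+:8]=[N-:3].FC(F)(F)C[C:6]#[CH:5]>>CC(C)[n:2]1[n:8][n:3][cH:5][c:6]1CC(F)(F)F`. That is the isopropyl member. What can you read off it? The azide chain runs N2, N8, N3, and the group that varies stands on N2. The alkyne, `[CH:5]#[C:6]CC(F)(F)F`, is the partner in all four members. Its terminal carbon C5 carries a hydrogen, and C6 carries the methylene that leads on to the trifluoromethyl group. Two bonds form, N2-C6 and N3-C5, and no bond is drawn as breaking. The same two bonds form in every member.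

The product as drawn is `CC(C)[n:2]1[n:8][n:3][cH:5][c:6]1CC(F)(F)F`. Its ring has five atoms, three nitrogens and two carbons. Now follow the labels in that ring. N2 is bonded to C6, and you can see that the varied group and the methylene chain stand on neighbouring ring atoms.

What differs between the members? Only the azide, and you can find the difference by walking outward from N2. In the isopropyl azide, `CC(C)[N:2]=[N+:8]=[N-:3]`, N2 is bonded to a carbon that carries two methyl groups. In the allyl azide, `C=CC[N:2]=[N+:8]=[N-:3]`, N2 is bonded to a methylene, and the carbon-carbon double bond begins at the next carbon. In the vinyl azide, `C=C[N:2]=[N+:8]=[N-:3]`, that double bond begins at the very carbon bonded to N2. In the methoxymethyl azide, `COC[N:2]=[N+:8]=[N-:3]`, N2 again bears a methylene, and the next atom out is an oxygen.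

How would you sort them? The drawings offer two ways. The allyl and methoxymethyl members share a methylene on N2 and part company at the atom beyond it. The allyl and vinyl members share a carbon-carbon double bond, placed at different distances from N2. Take the atom bonded to N2 as your guide, and three members have a carbon with four single bonds there, while the vinyl member has a carbon with a double bond. Every one of these differences lies outside the four atoms that take up the new bonds.

So here are the open questions. How high is each barrier? Does the reaction energy change from member to member along with it? And what does the transition state look like in each case?

We need a convention before any energy appears: the level is ωB97M-V/def2-TZVP//B3LYP-D3(BJ)/def2-SVP in the gas phase, the energies are given in electronic energy and a barrier is counted from the separated molecules, unless something else is named.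

How high, then? The calculation lines up the four in rising order of the barrier in electronic energy above the separated molecules at ωB97M-V/def2-TZVP//B3LYP-D3(BJ)/def2-SVP in the gas phase: the allyl member, 18.3 kcal/mol, and the methoxymethyl member, 18.9 kcal/mol, and the isopropyl member, 19.0 kcal/mol, about the same; the vinyl member, 20.2 kcal/mol. Across the series it finds a range of 1.9 kcal/mol between the lowest and the highest value of the barrier in electronic energy above the separated molecules at ωB97M-V/def2-TZVP//B3LYP-D3(BJ)/def2-SVP in the gas phase in the series.

Now for the second quantity. Each member ends in the same ring with its own group on N2. What does the whole step come to, from the separated molecules to that ring? Set this beside the barriers you have just seen: in rising order of the reaction energy in electronic energy between the separate, relaxed molecules of the two sides at ωB97M-V/def2-TZVP//B3LYP-D3(BJ)/def2-SVP in the gas phase: the allyl member, -76.4 kcal/mol, and the methoxymethyl member, -76.1 kcal/mol, and the isopropyl member, -75.8 kcal/mol, about the same; the vinyl member, -71.7 kcal/mol.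

Let us move to the transition state itself, and here you need one more convention: bond orders are Wiberg bond orders in the IAO basis, at B3LYP-D3(BJ)/def2-SVP. How far have the new bonds come? Take the isopropyl member, whose atoms you already have in front of you: N2-C6 has made 21% of its change in bond order at the transition state of the isopropyl member, and N3-C5 has made 23% of its change in bond order. Across the series, the transition state is early in all four members.

Does the vinyl member look different? For that member, N2-C6 has made 21% of its change in bond order at the transition state of the vinyl member, and N3-C5 has made 24% of its change in bond order. Its two bonds taken as a pair give the next figure: the two forming bonds have made 23% of their change in bond order on average. As for the balance between them, N3-C5 and N2-C6 are about equally far along at the transition state of the vinyl member.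

How evenly do the bonds change in each member? The isopropyl member comes to a synchronicity of 0.97 at the transition state of the isopropyl member, and the allyl member comes to a synchronicity of 0.96 at the transition state of the allyl member. The methoxymethyl member has a synchronicity of 0.96 at the transition state of the methoxymethyl member, and the vinyl member has a synchronicity of 0.92 at the transition state of the vinyl member.

One distance remains for you to compare. How long is N2-C6 at the saddle point? The optimised structures give an N2-C6 distance of 2.20 Å at the transition state of the isopropyl member, next to an N2-C6 distance of 2.20 Å at the transition state of the allyl member. The methoxymethyl azide gives an N2-C6 distance of 2.20 Å at the transition state of the methoxymethyl member, and the vinyl azide gives an N2-C6 distance of 2.22 Å at the transition state of the vinyl member.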